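I start with what is drawn. There are two open chains: the fluoro member `C=C/[CH:9]=[CH:2]\[CH:6]=[CH:3]/[CH2:1]F` and the trifluoromethyl member `C=C/[CH:9]=[CH:2]\[CH:6]=[CH:3]/[CH2:1]C(F)(F)F`. Each has three conjugated double bonds and a saturated carbon, C1, at one end. C1 bears H1, one other hydrogen and the varied group. I follow the atoms through the reaction: `C=C/[CH:9]=[CH:2]\[CH:6]=[CH:3]/[CH2:1]F>>C=C[CH2:9]/[CH:2]=[CH:6]\[CH:3]=[CH:1]\F`. H1 leaves C1 and lands on C9, which bears the terminal vinyl group. H1-C9 forms and H1-C1 breaks. C1-C3 rises to a double bond, C3-C6 drops to a single bond, C6-C2 rises to a double bond and C2-C9 drops to a single bond. The change therefore sits directly on an atom that loses a bond: fluorine in one member, a trifluoromethyl group in the other.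

The forecaster expected the fluoro member to have the lower barrier. It reasoned that the lone pairs of fluorine would begin to overlap with the p-type orbital developing on C1. It also thought that a hydrogen on a carbon bearing fluorine would be easier to remove. The forecaster argued that the trifluoromethyl group would have no lone pair to donate and would withdraw electron density from C1. It assumed that hydrogens next to that group would be held more tightly. The forecaster reasoned that a group at the end of the chain would limit the gap between the members.

Barriers are counted from the reactant at its lowest located minimum; unless something else is named they are given in electronic energy, in the gas phase, at ωB97M-V/def2-TZVP//B3LYP-D3(BJ)/def2-SVP. The blind forecast that the fluoro member would have the lower barrier holds: the barrier in electronic energy above the reactant at its lowest located minimum at ωB97M-V/def2-TZVP//B3LYP-D3(BJ)/def2-SVP in the gas phase for the fluoro member, 38.7 kcal/mol, is lower than that for the trifluoromethyl member, 42.6 kcal/mol. As for the size of the gap, the blind forecast of 2.0 kcal/mol for the gap by which the fluoro member would lie below the other, both barriers taken in electronic energy above the reactant at its lowest located minimum at ωB97M-V/def2-TZVP//B3LYP-D3(BJ)/def2-SVP in the gas phase, came out 1.9 kcal/mol too small, which counts as a hit.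

I fix the figure I carry forward: the barrier in electronic energy above the reactant at its lowest located minimum at ωB97M-V/def2-TZVP//B3LYP-D3(BJ)/def2-SVP in the gas phase of the fluoro member lies 3.9 kcal/mol below that of the trifluoromethyl member.

Now I look inside each transition state. The bond orders are of Wiberg's kind, in the IAO basis and the charges are IAO charges, at B3LYP-D3(BJ)/def2-SVP. The group stands on C1. The bond to ask about is H1-C1, then its partner H1-C9. At the transition state of the fluoro member, H1-C1 and H1-C9 are about equally far along. I repeat the comparison for the other chain: at the transition state of the trifluoromethyl member, H1-C1 and H1-C9 are about equally far along. Where on the path do they sit? The transition state is central in both members. Next I set the members side by side: the two members are about the same in the share of its change in bond order that H1-C9 has made, the share of its change in bond order that H1-C1 has made and the charge on C9, all at the transition state.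

That leaves C1 itself, the atom that carries the change. The charge on C1 at the transition state of the fluoro member, 0.10 e, is more positive than that at the transition state of the trifluoromethyl member, -0.26 e. H1 is the atom in transit. In the fluoro member it has a charge of 0.13 e on H1 at the transition state of the fluoro member. In the trifluoromethyl member it has a charge of 0.15 e on H1 at the transition state of the trifluoromethyl member.

Where does each step end? The reaction energy in electronic energy between the separate, relaxed molecules of the two sides at ωB97M-V/def2-TZVP//B3LYP-D3(BJ)/def2-SVP in the gas phase for the fluoro member, 0.7 kcal/mol, is lower than that for the trifluoromethyl member, 5.5 kcal/mol.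

I close on the barriers themselves: the barrier in electronic energy above the reactant at its lowest located minimum at B3LYP-D3(BJ)/def2-SVP in the gas phase for the trifluoromethyl member, 40.3 kcal/mol, is higher than that for the fluoro member, 37.2 kcal/mol.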